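Look at `CC[C:2](=[O:1])[CH:9]=O>>CC[C-:2]=[O+:1][CH:9]=O` and read off what sits on the reacting atoms: C2 carries an ethyl group and a double bond to O1, and its neighbour C9 carries one hydrogen and a double bond to an oxygen of its own. What changes in this step is this: a carbon-oxygen bond forms and a carbon-carbon bond breaks; the class of this step holds steps that start from one molecule, taken from two public data sets and computed anew, that share one pattern of such changes with it. In the steps of one class the same bonds change and the same ones share an atom; the members have at most 9 non-hydrogen atoms.

What is the reactant, then? You have one neutral molecule on a chain of four carbons, with a ketone carbonyl at C2 bonded directly to an aldehyde carbonyl at C9. Which atoms trade partners? C9 is the one that changes its neighbour: the C2-C9 bond breaks, and in the same step the O1-C9 bond forms. The aldehyde carbon passes from the ketone carbon to that carbon's own oxygen. Where does that put the reacting atoms at the saddle point? C2, O1 and C9 form a ring of three atoms there. And what is new in the product? A formyl group now stands on O1, which bears a positive formal charge, and C2, bonded to the ethyl group and to O1 alone, bears a negative formal charge.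

Barriers from the minimum at the reactant end of the path, in electronic energy, in the gas phase, on geometries optimised at B3LYP-D3(BJ)/def2-SVP. -2.3 kcal/mol: by so much this step's barrier moves from B3LYP-D3(BJ)/def2-SVP, 62.9 kcal/mol, to ωB97M-V/def2-TZVP, 60.6 kcal/mol. The class's own record, 46 steps computed alike: a median move of -2.4 kcal/mol, eight of ten from -3.9 kcal/mol to -0.3 kcal/mol: this step lies inside that span. For a next step of this class computed alike, add the class's median to its barrier at B3LYP-D3(BJ)/def2-SVP and allow 2.1 kcal/mol either way for the barrier at ωB97M-V/def2-TZVP: of the steps counted, eight of ten or more bear that out. Taken as it is, this step's barrier at B3LYP-D3(BJ)/def2-SVP misses the one at ωB97M-V/def2-TZVP by 2.3 kcal/mol; adding the median gives 60.5 kcal/mol and leaves 0.1 kcal/mol: within the allowance. This step is itself among the 46 steps counted.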